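What happens to the atoms in this step, and how high is its barrier?

Start from the drawing, which holds both structures: `C[C@@:1](C1OCCO1)([CH2:3][CH:8]=[CH2:5])[CH:7]=[CH2:6]>>C/[C:1](C1OCCO1)=[CH:7]\[CH2:6][CH2:5][CH:8]=[CH2:3]`. As drawn, from left to right, this step is a Cope rearrangement.

Now read the groups on the reacting atoms. C1 is a quaternary carbon and carries four carbon groups: a methyl group, the dioxolane ring, C3 and C7. The dioxolane is a five-membered ring with two oxygens, and it is joined to C1 through the carbon between those oxygens. C3 is a methylene carbon bonded to C1 and C8. C8 bears one hydrogen and is double-bonded to C5, a methylene end, and C3, C8 and C5 make up an allyl group on C1. C7 also bears one hydrogen and is double-bonded to C6, a second methylene end, and these two carbons make up a vinyl group on C1. Every remaining position on C3, C5, C6, C7 and C8 is hydrogen. Read along the chain C5, C8, C3, C1, C7, C6: the two double bonds stand at its ends, and C3-C1 is its middle bond.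

In this step, C5-C6 forms and C3-C1 breaks. C8-C3 rises to a double bond and C1-C7 rises to a double bond, while C5-C8 drops to a single bond and C7-C6 drops to a single bond. At the saddle point the reacting atoms C1, C3, C8, C5, C6 and C7 form a ring of six atoms, a chair.

The product is again a diene. C1 now bears the methyl group and the dioxolane ring on its double bond to C7, with the methyl group and C6 cis across that bond. C3 is now a methylene end on C8, and C5 and C6 are methylene carbons joined to each other.

Barriers from the reactant at its lowest located minimum, in electronic energy, in the gas phase, on geometries optimised at B3LYP-D3(BJ)/def2-SVP. +6.8 kcal/mol: by so much this step's barrier moves from B3LYP-D3(BJ)/def2-SVP, 32.1 kcal/mol, to ωB97M-V/def2-TZVP, 38.9 kcal/mol. The class's own record, 506 steps computed alike: a median move of +7.2 kcal/mol, eight of ten from +5.5 kcal/mol to +9.3 kcal/mol: this step lies inside that span. For a next step of this class computed alike: add the class's median to the barrier at B3LYP-D3(BJ)/def2-SVP and allow for 2.1 kcal/mol: so near the sum came to the barrier at ωB97M-V/def2-TZVP in eight of ten or more of these steps. Tried on this step: 39.3 kcal/mol expected, 38.9 kcal/mol found at ωB97M-V/def2-TZVP: off by 0.4 kcal/mol, inside the allowance.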